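`CC(C)/[CH:9]=[S+:7]/[O-:2].C/[CH:6]=[CH:3]/c1ccco1>>CC(C)[C@@H:9]1[S:7][O:2][C@@H:3](c2ccco2)[C@@H:6]1C`

`CC(C)/[CH:9]=[S+:7]/[O-:2].C/[CH:6]=[CH:3]/C>>CC(C)[C@@H:9]1[S:7][O:2][C@@H:3](C)[C@@H:6]1C`

The two reactions shown share their class: either one, taken from left to right as drawn, is a 1,3-dipolar cycloaddition of a sulfine (a thiocarbonyl oxide) to an alkene.

The two reactions differ in one group, the group on C3: the 2-furyl member has a 2-furyl group there, the methyl member a methyl group. On the left-hand side of each reaction stand two separate molecules. One is the same in both members: a sulfine in which C9 carries an isopropyl group and a hydrogen and is double-bonded to S7, with a formal positive charge on S7 and a formal negative charge on O2. The other is an alkene in which C6, bearing a methyl group, is double-bonded to C3. On the right-hand side of each reaction stands one molecule, a ring of five atoms running C9, S7, O2, C3, C6 and closing back to C9, with no formal charges. Two new bonds are present there: C9-C6 forms and O2-C3 forms. C9-S7 drops to a single bond, and C6-C3 drops to a single bond. The changed group stands on an atom whose bonds change, on each side: on the left-hand side C3 is an alkene carbon, and on the right-hand side C3 is the ring carbon bonded to O2 and C6.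

One definition serves both members: right-hand side less left-hand side, taken between the separate, relaxed molecules of the two sides; only the medium changes; the reaction energies stay electronic and at B3LYP-D3(BJ)/def2-SVP; the same structures, those optimised in the gas phase, are used in both media; which member has the lower, that is the more negative, reaction energy is said only for differences above 1.0 kcal/mol. In the gas phase, -38.5 kcal/mol is computed as the reaction energy of the 2-furyl member, -43.7 kcal/mol as that of the methyl member, so that the methyl member lies 5.2 kcal/mol lower. For the reaction energy in a conductor-like polarizable continuum model of toluene the calculation returns -36.7 kcal/mol for the 2-furyl member and -42.3 kcal/mol for the methyl member, so that the methyl member lies 5.6 kcal/mol lower. The methyl member's reaction energy less the 2-furyl member's equals the energy of an exchange on paper, in which the methyl member's reaction runs forwards and the 2-furyl member's backwards. The shifts from the gas phase to the conductor-like model of toluene are +1.8 kcal/mol (the 2-furyl member) and +1.4 kcal/mol (the methyl member); the difference reads -5.2 kcal/mol in the gas phase and -5.6 kcal/mol in the conductor-like model of toluene and so changes by 0.4 kcal/mol. The count for this class covers 480 pairs built from 376 reactions: by size, reaction energies shift by 1.8 kcal/mol in the median and differences change by 0.3 kcal/mol; eight in ten differences change by no more than 0.5 kcal/mol; of 374 pairs with a lower member in the gas phase, that member is still the lower in the conductor-like model of toluene in 364, the other one in none, and the call is too close in 10; that count includes this pair. On a further pair from this class, estimate the difference in the conductor-like model of toluene by the one in the gas phase; eight times out of ten the two lie within 0.5 kcal/mol; in 364 of the 374 ranked pairs the lower member stays the same; the 0.3 kcal/mol of a difference compares with 1.8 kcal/mol for a reaction energy on its own: at least double; agreement between the two settings is counted; the accuracy of the continuum model is a separate matter. For this pair the rule is off by 0.4 kcal/mol, a miss within the 0.5 kcal/mol that covers eight pairs in ten; in the gas phase as in the conductor-like model of toluene, the lower reaction energy belongs to the methyl member.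

How often such an estimate holds was counted on some computed cases of the class; for further cases it may hold less often.

Oxidised sulfur needs a larger basis than def2-SVP. On the same geometries the more reliable ωB97M-V/def2-TZVP gives gas-phase reaction energies of -32.0 kcal/mol for the 2-furyl member and -35.7 kcal/mol for the methyl member.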